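`Fc1cc(F)cc(-c2ccc[c:8]([N+:1]#[C-:3])c2)c1`

Two bonds have to change: C8-C3 forms and C8-N1 breaks. The structures show where this happens: `Fc1cc(F)cc(-c2ccc[c:8]([N+:1]#[C-:3])c2)c1>>Fc1cc(F)cc(-c2ccc[c:8]([C:3]#[N:1])c2)c1`. As drawn, from left to right, this step is a rearrangement of an isocyanide to a nitrile.

Read the left side of the drawing. C8 is a carbon of a benzene ring, and it holds the isocyanide group through N1. N1 carries the formal plus charge. C3, at the outer end of the group, carries the formal minus charge. The ring carbon meta to C8 bears a second benzene ring, and that ring has two fluorine atoms, both meta to the link between the two rings.

Now read the right side. The two rings and both fluorine atoms are drawn as before. C8 now holds C3, N1 is the outer atom, and the formal charges are gone. N1 and C3 are joined by a triple bond on both sides of the drawing. The group stays whole and is attached by its other end, and all the bond changes fall at that one ring carbon.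

For anyone planning work with this compound, a few things are open. How high is the climb? Where on the path does the transition state lie? Do the two bonds change together or one after the other? Is there a stop on the way? And how do the two ends of the path compare in energy?

To follow the step, keep an eye on two distances, C8-C3 and C8-N1. Bond orders are Wiberg bond orders in the IAO basis and charges are IAO charges. What follows is electronic energy at B3LYP-D3(BJ)/def2-SVP in the gas phase wherever nothing else is named, with each barrier counted from the minimum at the reactant end of the path.

The atoms to look at are C8, C3 and N1. At 3% of the stretch of the path in which the bonds change the electronic energy at B3LYP-D3(BJ)/def2-SVP in the gas phase is 19.6 kcal/mol above the minimum at the reactant end of the path, with C8-C3 at 2.27 Å (bond order 0.05), C8-N1 at 1.43 Å (0.96).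

Next comes the timing of the two bonds. C8-C3 is half changed at 54% of the stretch of the path in which the bonds change, and C8-N1 is half changed at 56% of that stretch.

Now for the top of the climb. The transition state comes at 63% of that stretch, and judged by how far the bond changes have come, the transition state is late. Look once more at C8 and its two neighbours at that spot. At 63% of the stretch of the path in which the bonds change the electronic energy at B3LYP-D3(BJ)/def2-SVP in the gas phase is 42.2 kcal/mol above the minimum at the reactant end of the path, with C8-C3 at 1.64 Å (bond order 0.68), C8-N1 at 1.78 Å (0.45).

How high is that top? In the calculation the climb comes out as a 42.2 kcal/mol barrier in electronic energy above the minimum at the reactant end of the path at B3LYP-D3(BJ)/def2-SVP in the gas phase, with a 37.1 kcal/mol barrier in electronic energy above the minimum at the reactant end of the path at ωB97M-V/def2-TZVP//B3LYP-D3(BJ)/def2-SVP in the gas phase beside it.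

Is there a stop on the way between the two ends? The path runs in one stage.

Past the top, the same three atoms are the ones to read. At 97% of the stretch of the path in which the bonds change the electronic energy at B3LYP-D3(BJ)/def2-SVP in the gas phase is 22.3 kcal/mol above the minimum at the reactant end of the path, with C8-C3 at 1.49 Å (bond order 0.99), C8-N1 at 2.20 Å (0.06). The point at 97% of that stretch is not the path's end: its energy stands 41.4 kcal/mol above the minimum at the product end of the path. The calculation gives a -19.1 kcal/mol reaction energy in electronic energy between the minima at the two ends of the path at B3LYP-D3(BJ)/def2-SVP in the gas phase.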